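Trust the drawing first and nothing else. One partner is `O=[C:9]=[C:7](F)F`: C9 carries the oxygen and stands doubly bonded to C7, and C7 carries two fluorines. The other is `CC(C)([Si](C)(C)C)[C:1]#[CH:5]`: C5 is the alkyne end with its hydrogen, and C1 is joined to a carbon that bears two methyl groups and a trimethylsilyl group. Each partner brings two carbons, and the two carbons of each differ in what they carry. The product as drawn is `CC(C)([Si](C)(C)C)[C:1]1=[CH:5][C:7](F)(F)[C:9]1=O`, with a four-membered ring. As drawn, from left to right, this step is a [2+2] cycloaddition of a ketene with an alkyne to a cyclobutenone.

The drawing demands two new bonds: C7-C5 forms and C9-C1 forms. That joins C5 to the carbon with the fluorines and C1 to the carbon with the oxygen. C7-C9 drops to a single bond. C1 and C5, drawn triply bonded on the left, stand doubly bonded on the right. A drawing leaves two things open: where the transition state lies, and how the two new bonds share out their change.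

Before any number is let in, the terms: energies are given in electronic energy at B3LYP-D3(BJ)/def2-SVP in the gas phase and a barrier is counted from the complex of the two partners, unless something else is named. For the bonds, by bond order is meant the Wiberg bond order in the IAO basis.

Where, then, does the transition state lie? The transition state lies at 21% of the stretch of the path in which the bonds change. Look there at the distances C7-C5 and C9-C1: at 21% of the stretch of the path in which the bonds change, the electronic energy at B3LYP-D3(BJ)/def2-SVP in the gas phase is 6.6 kcal/mol above the complex of the two partners, with C7-C5 at 2.66 Å (bond order 0.10), C9-C1 at 1.89 Å (0.37). Which of these two has come further? C9-C1 is further along than C7-C5 at the transition state. And how far along are C7-C5 and C9-C1 at that saddle point, on a scale that can be checked? At the transition state the two forming bonds stand, on average, at 23% of their change in bond order; under 40% counts as early and over 60% as late, so it is early; the per cent of the stretch measures something else, the place on the way. What does reaching it cost? The climb comes to a 6.6 kcal/mol barrier at B3LYP-D3(BJ)/def2-SVP in the gas phase, in electronic energy, above the complex of the two partners, and beside it stands an 8.6 kcal/mol barrier at ωB97M-V/def2-TZVP//B3LYP-D3(BJ)/def2-SVP in the gas phase, in electronic energy, above the complex of the two partners.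

Do C7-C5 and C9-C1 change together, or one after the other? Along the path C9-C1 changes before C7-C5. By when has each of the two reached the midpoint of its change? C9-C1 has made half of its change by 26% of the stretch of the path in which the bonds change, and C7-C5 has made half of its change by 69% of that stretch.

What do C7-C5 and C9-C1 look like where the stretch ends? At 100% of the stretch of the path in which the bonds change, the electronic energy at B3LYP-D3(BJ)/def2-SVP in the gas phase is 29.9 kcal/mol below the complex of the two partners, with C7-C5 at 1.62 Å (bond order 0.91), C9-C1 at 1.49 Å (0.96). The point at 100% of that stretch is not the path's end: its energy stands 35.9 kcal/mol above the minimum at the product end of the path. For the whole step the calculation gives a reaction energy of -65.8 kcal/mol at B3LYP-D3(BJ)/def2-SVP in the gas phase, in electronic energy, between the minima at the two ends of the path.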